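Note to self: start from what sits on the reacting atoms. In `N#CC[C:8]#[N+:7][S-:6]` the terminal S6 has the formal minus and N7 the formal plus. C8 is triple-bonded to N7 and carries a cyanomethyl group, and the cyano group at the far end of that substituent plays no part in the bonds that change. In the partner `C[C:1]1=[CH:3]CCC1=O` the double bond runs between C1 and C3. C1 carries the methyl group and is bonded to the ring ketone carbon. C3 carries one hydrogen and a ring methylene. The ring of this ketone has five atoms.

C8 and S6 each have to bond to one alkene carbon, and there are two ways to pair them. Path 1 joins C8 to C1 and S6 to C3: `N#CC[C:8]#[N+:7][S-:6].C[C:1]1=[CH:3]CCC1=O>>C[C@:1]12C(=O)CC[C@H:3]1[S:6][N:7]=[C:8]2CC#N`. Path 2 joins C8 to C3 and S6 to C1: `N#CC[C:8]#[N+:7][S-:6].C[C:1]1=[CH:3]CCC1=O>>C[C@:1]12C(=O)CC[C@H:3]1[C:8](CC#N)=[N:7][S:6]2`. On both paths C8-N7 drops to a double bond and C1-C3 drops to a single bond. Each product keeps the methyl group on C1 and the cyanomethyl group on C8, and the two differ in which alkene carbon ends up holding sulfur.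

The forecaster reasoned that a new carbon-carbon bond at C1 would be costly. It reasoned that this bond would be short and the transition state compact at a carbon carrying the methyl group and the ring carbonyl. The forecaster thought that sulfur would form a long bond and would tolerate a substituted partner far better. It argued that the carbon end would seek out the methine C3. The forecaster expected that path 2 would have the lower barrier, and it guessed a gap trimmed by polarisation of the enone toward C3.

For the energies, unless something else is named, an energy here is an electronic energy at ωB97M-V/def2-TZVP on geometries from B3LYP-D3(BJ)/def2-SVP in the gas phase, and a barrier is counted from the separated molecules. The blind forecast that path 2 would have the lower barrier does not hold: the barrier in electronic energy above the separated molecules at ωB97M-V/def2-TZVP//B3LYP-D3(BJ)/def2-SVP in the gas phase on path 2, 7.4 kcal/mol, is higher than that on path 1, 3.2 kcal/mol. On the size of the gap, the blind forecast of 2.5 kcal/mol for the gap by which path 2 would lie below the other, both barriers taken in electronic energy above the separated molecules at ωB97M-V/def2-TZVP//B3LYP-D3(BJ)/def2-SVP in the gas phase, came out 6.7 kcal/mol too large.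

Next, the saddle points themselves. The charges are IAO charges and the bond orders are of Wiberg's kind, in the IAO basis, at B3LYP-D3(BJ)/def2-SVP. The transition state is early in both paths.

Take path 2 and its pair C8-C3 and S6-C1: the two forming bonds have made 23% of their change in bond order on average at the transition state of path 2. On the two alkene carbons this saddle point has -0.14 e on C3 and -0.02 e on C1.

Path 1 pairs C8-C1 with S6-C3, and the two forming bonds have made 31% of their change in bond order on average at the transition state of path 1. Its alkene carbons have -0.07 e on C1 and -0.11 e on C3.

With both saddle points in hand, path 1 is favoured over path 2, of the paths computed, and the barrier in electronic energy above the separated molecules at ωB97M-V/def2-TZVP//B3LYP-D3(BJ)/def2-SVP in the gas phase of path 1 lies 4.2 kcal/mol below that of path 2.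

What separates the two transition states? One quantity to look at is the balance within the pair of new bonds, where the synchronicity at the transition state of path 1, 0.86, is larger than that at the transition state of path 2, 0.77. Then the two ends of the chain. At the carbon end, the charge on C8 at the transition state of path 2, 0.09 e, is more negative than that at the transition state of path 1, 0.13 e. At the sulfur end, the charge on S6 at the transition state of path 2, 0.05 e, and that at the transition state of path 1, 0.07 e, are about the same.

Now the products, which are built from the same atoms with sulfur and carbon swapped between C1 and C3. The reaction energy in electronic energy between the separate, relaxed molecules of the two sides at ωB97M-V/def2-TZVP//B3LYP-D3(BJ)/def2-SVP in the gas phase on path 2, -53.6 kcal/mol, and that on path 1, -53.6 kcal/mol, are about the same.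

Last, a second pair of barriers: the barrier in electronic energy above the separated molecules at B3LYP-D3(BJ)/def2-SVP in the gas phase on path 1, -1.5 kcal/mol, is lower than that on path 2, 1.6 kcal/mol.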